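`CC[B:8](CC)[C@@H:5]1[CH:9]=[CH:2][C:4](C(F)(F)F)=[CH:7]1`

Drawing first. The ring has five carbons: C5, C9, C2, C4 and C7. Boron B8 sits on C5 and carries two ethyl groups. C5 has C9 and C7 as ring neighbours, and it has a hydrogen of its own. C9 is doubly bonded to C2, and C7 is doubly bonded to C4. The trifluoromethyl group sits on C4, so it is not on either carbon that exchanges the boron.

The whole step as drawn: `CC[B:8](CC)[C@@H:5]1[CH:9]=[CH:2][C:4](C(F)(F)F)=[CH:7]1>>CC[B:8](CC)[C@H:9]1[CH:5]=[CH:7][C:4](C(F)(F)F)=[CH:2]1`. Read from left to right, B8-C9 forms and B8-C5 breaks. C5-C7 rises to a double bond, and so does C2-C4. C9-C2 drops to a single bond, and so does C4-C7.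

The step drawn here, read from left to right, is a [1,5]-sigmatropic shift of a boryl group around a cyclopentadiene ring.

The two sides of this step are mirror images of one molecule, which a drawing without stereo marks does not show: the step is degenerate.

So what would one expect from the structures alone? The forecaster pictured the boron bridging C5 and C9 in a three-center arrangement. The forecaster reasoned that the vacant boron orbital would accept electron density from the ring during the handover. The forecaster expected the two ethyl groups to keep the boron a good acceptor. The forecaster expected the trifluoromethyl group to reduce the barrier slightly. The forecaster compared the two minima by constitution. It reasoned that both had the same connectivity. It concluded that the two minima would be equal in energy.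

Now for the climb itself. Unless something else is named, an energy here is an electronic energy at ωB97M-V/def2-TZVP on geometries from B3LYP-D3(BJ)/def2-SVP in the gas phase and a barrier is counted from the reactant at its lowest located minimum. The calculation has a 3.8 kcal/mol barrier above the reactant at its lowest located minimum, in electronic energy at ωB97M-V/def2-TZVP//B3LYP-D3(BJ)/def2-SVP in the gas phase. On the height, the blind forecast of 12.0 kcal/mol for the barrier in electronic energy above the reactant at its lowest located minimum at ωB97M-V/def2-TZVP//B3LYP-D3(BJ)/def2-SVP in the gas phase came out 8.2 kcal/mol too high.

Next, the kinds of energy, one at a time. Zero-point energy comes first, with a 3.8 kcal/mol barrier above the reactant at its lowest located minimum, in electronic energy with zero-point energy at ωB97M-V/def2-TZVP//B3LYP-D3(BJ)/def2-SVP in the gas phase. Enthalpy is next: the step shows a 3.4 kcal/mol barrier above the reactant at its lowest located minimum, in enthalpy at ωB97M-V/def2-TZVP//B3LYP-D3(BJ)/def2-SVP in the gas phase. Free energy comes after that, with a 4.5 kcal/mol barrier above the reactant at its lowest located minimum, in free energy (harmonic, 1 atm) at ωB97M-V/def2-TZVP//B3LYP-D3(BJ)/def2-SVP in the gas phase. The barrier, counted from the reactant at its lowest located minimum, moves by 0.7 kcal/mol when free energy (harmonic, 1 atm) takes the place of electronic energy at B3LYP-D3(BJ)/def2-SVP in the gas phase: the two values count as about the same. The low-mode variant stands at a 4.3 kcal/mol barrier above the reactant at its lowest located minimum, in free energy (low modes after Grimme, 1 atm) at ωB97M-V/def2-TZVP//B3LYP-D3(BJ)/def2-SVP in the gas phase.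

Note to self: the standard state is the reference concentration of the dissolved species, or the reference pressure of a gas, for which a free energy is quoted. Changing it brings a 4.5 kcal/mol barrier above the reactant at its lowest located minimum, in free energy (harmonic, 1 M) at ωB97M-V/def2-TZVP//B3LYP-D3(BJ)/def2-SVP in the gas phase. The low-mode counterpart is a 4.3 kcal/mol barrier above the reactant at its lowest located minimum, in free energy (low modes after Grimme, 1 M) at ωB97M-V/def2-TZVP//B3LYP-D3(BJ)/def2-SVP in the gas phase.

Then the electronic energy again, this time across functionals and basis sets. Level after level on the same structures (the saddle point and the minima on both sides, from B3LYP-D3(BJ)/def2-SVP), the barrier in electronic energy above the reactant at its lowest located minimum in the gas phase reads 4.1 kcal/mol at B3LYP-D3(BJ)/def2-SVP, 4.4 kcal/mol at B3LYP/6-31G(d), 3.0 kcal/mol at M06-2X/def2-TZVP, 4.8 kcal/mol at ωB97X-D/6-311+G(d,p) and 3.8 kcal/mol at ωB97M-V/def2-TZVP. Each of these still needs checking against the level of the geometries. First, in electronic energy in the gas phase, the change from B3LYP-D3(BJ)/def2-SVP to B3LYP/6-31G(d)//B3LYP-D3(BJ)/def2-SVP moves the barrier, counted from the reactant at its lowest located minimum, by 0.3 kcal/mol: the two values count as about the same. Then, in electronic energy in the gas phase, the change from B3LYP-D3(BJ)/def2-SVP to M06-2X/def2-TZVP//B3LYP-D3(BJ)/def2-SVP lowers the barrier, counted from the reactant at its lowest located minimum, by 1.1 kcal/mol. And finally, in electronic energy in the gas phase, the change from B3LYP-D3(BJ)/def2-SVP to ωB97X-D/6-311+G(d,p)//B3LYP-D3(BJ)/def2-SVP moves the barrier, counted from the reactant at its lowest located minimum, by 0.7 kcal/mol: the two values count as about the same.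

That leaves where the step leads. The path has a 0.5 kcal/mol reaction energy between the minima at the two ends of the path, in electronic energy at ωB97M-V/def2-TZVP//B3LYP-D3(BJ)/def2-SVP in the gas phase. The same path has a 0.5 kcal/mol reaction energy between the minima at the two ends of the path, in electronic energy at B3LYP-D3(BJ)/def2-SVP in the gas phase. The step has a 0.0 kcal/mol reaction energy between the reactant and the product, each at its lowest located minimum, in electronic energy at ωB97M-V/def2-TZVP//B3LYP-D3(BJ)/def2-SVP in the gas phase. The blind forecast of 0.0 kcal/mol for the reaction energy in electronic energy between the reactant and the product, each at its lowest located minimum at ωB97M-V/def2-TZVP//B3LYP-D3(BJ)/def2-SVP in the gas phase came out exactly right, which counts as a hit.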